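On the board we write the step as `N/[N:9]=[CH:8]\[CH2:5][CH:7]=O>>N[N:9]([CH:7]=O)[CH:8]=[CH2:5]`. The forecaster thought of a formyl migration as soon as it saw the two ends. Let us read the drawing along with it. On the left, an amino group sits on N9, N9 is double-bonded to C8, and C8 reaches through the methylene carbon C5 to the formyl carbon C7. On the right, C7 sits on N9, and a vinyl group runs from N9 through C8 to C5. So N9-C7 forms, C7-C5 breaks, C8-C5 rises to a double bond and N9-C8 drops to a single bond. The reacting atoms are N9, C8, C5 and C7, and they make a ring of four atoms.

The forecaster pictured C7 partly bonded to N9 and to C5 at once. It reasoned that the lone pair on N9 could feed the carbon-oxygen antibonding orbital as the new bond began to form. The forecaster argued that the step would then have the character of a nucleophilic attack on C7. The amino group on N9 should help further by making N9 a stronger nucleophile. The forecaster judged that the ring would force poor overlap at both partial bonds. It concluded that the barrier would stay costly all the same.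

Then we come to the far end of the drawing. The forecaster reasoned that the product would profit from amide-type delocalisation and from a vinyl group conjugated with N9. It inferred that the step should run mildly downhill. The forecaster concluded that the transition state should be central. It expected C7-C5 and N9-C7 to be partial bonds there, stretched to similar distances.

Now we turn to the calculation, which locates the top of the climb with a single imaginary frequency of 262i cm-1. Ahead of any height on the board we fix the convention: barriers are counted from the minimum at the reactant end of the path; unless something else is named they are given in electronic energy, in the gas phase, at M06-2X/def2-TZVP//B3LYP-D3(BJ)/def2-SVP. Across the whole step the calculation has a -11.8 kcal/mol reaction energy in electronic energy between the minima at the two ends of the path at M06-2X/def2-TZVP//B3LYP-D3(BJ)/def2-SVP in the gas phase. For the climb itself, with the saddle point and the minima on both sides kept as optimised at B3LYP-D3(BJ)/def2-SVP, the barrier in electronic energy above the minimum at the reactant end of the path in the gas phase comes to 54.0 kcal/mol at B3LYP-D3(BJ)/def2-SVP, 57.1 kcal/mol at ωB97M-V/def2-TZVP and 55.8 kcal/mol at M06-2X/def2-TZVP. The blind forecast of 40.0 kcal/mol for the barrier in electronic energy above the minimum at the reactant end of the path at M06-2X/def2-TZVP//B3LYP-D3(BJ)/def2-SVP in the gas phase was 15.8 kcal/mol too low.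

Next we take the geometry of the two partial bonds. The carbon-carbon side shows C7-C5 measuring 1.52 Å at the reactant end of the path and then C7-C5 measuring 2.28 Å at the transition state. The forecast of 2.05 Å for C7-C5 was 0.23 Å too short. On the new bond we see N9-C7 measuring 1.39 Å at the product end of the path and then N9-C7 measuring 2.14 Å at the transition state. The forecast of 2.00 Å for N9-C7 was 0.14 Å too short, which counts as a hit.

How far has each bond come? The bond orders are of Wiberg's kind, in the IAO basis and the charges are IAO charges, at B3LYP-D3(BJ)/def2-SVP. In the optimised structure we read an N9-C7 bond order of 0.24 at the transition state and a C7-C5 bond order of 0.26. The other two ring bonds carry a C8-C5 bond order of 1.27 and an N9-C8 bond order of 1.20. N9-C7 stands at 20% of its change in bond order, and C7-C5 stands at 77% of its change in bond order. Along the path C7-C5 changes before N9-C7, and along the path the bonds change in one stage. Of the stretching of the two forming and breaking bonds in the imaginary mode, C7-C5 makes up 66%. The calculation assigns a synchronicity of 0.41 at the transition state. On average the two forming and breaking bonds stand at 48% of their change in bond order at the transition state. The blind forecast that the transition state would be central holds: this is a central transition state.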